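`[CH3:6][C:4]#[CH:3].C#[C:11][CH:8](C)[NH2:9]`

The ring of atoms in which the bonds change has eight members at the saddle point: H6, C6, C4, C3, H9, N9, C8 and C11 of this reaction: `[CH3:6][C:4]#[CH:3].C#[C:11][CH:8](C)[NH2:9]>>[H]/[N:9]=[CH:8]/C.C#[CH:11].[CH2:3]=[C:4]=[CH2:6]`.

Start with the two molecules on the left. In `[CH:3]#[C:4][CH3:6]`, C6 is the methyl carbon and carries H6, and C3 is the open end of the triple bond. In `C#[C:11][CH:8](C)[NH2:9]`, C8 carries the nitrogen N9, a methyl group and the alkyne carbon C11. H6 has to pass from C6 to C11, and H9 has to pass from N9 to C3. That makes two new bonds, C11-H6 and H9-C3. Three bonds break: C6-H6, N9-H9 and C8-C11. C6-C4 rises to a double bond, C8-N9 rises to a double bond, and C4-C3 goes from triple to double. Two molecules go in and three come out: `[H]/N=C/C`, `C#C` and `C=C=C`.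

The saddle point and the minima on both sides were optimised at B3LYP-D3(BJ)/def2-SVP in the gas phase. Every other level named below is a single point on those structures. A chemist reading this has three plain questions. How high is the barrier at the level of the geometry? What do the other levels give for this same saddle point? And what is the reaction energy at each of them?

Unless something else is named, an energy here is an electronic energy at B3LYP-D3(BJ)/def2-SVP in the gas phase, and a barrier is counted from the separated molecules. This step has a barrier of 60.6 kcal/mol in electronic energy above the separated molecules at B3LYP-D3(BJ)/def2-SVP in the gas phase. On the same structures, the first single point gives a barrier of 67.0 kcal/mol in electronic energy above the separated molecules at B3LYP/def2-SVP//B3LYP-D3(BJ)/def2-SVP in the gas phase. The second single point comes to a barrier of 71.7 kcal/mol in electronic energy above the separated molecules at M06-2X/def2-TZVP//B3LYP-D3(BJ)/def2-SVP in the gas phase.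

Now the two sides of the equation, taken as separate molecules. The first figure for the change from left to right is a 21.5 kcal/mol reaction energy in electronic energy between the separate, relaxed molecules of the two sides at B3LYP-D3(BJ)/def2-SVP in the gas phase. Beside it stands an 18.3 kcal/mol reaction energy in electronic energy between the separate, relaxed molecules of the two sides at B3LYP/def2-SVP//B3LYP-D3(BJ)/def2-SVP in the gas phase. The last figure is a 23.4 kcal/mol reaction energy in electronic energy between the separate, relaxed molecules of the two sides at M06-2X/def2-TZVP//B3LYP-D3(BJ)/def2-SVP in the gas phase.

That leaves the differences in the barrier, in the same order, for this one saddle point. At B3LYP-D3(BJ)/def2-SVP, in electronic energy, the D3(BJ) dispersion term lowers the barrier, counted from the separated molecules, by 6.5 kcal/mol. The next difference is the one against the level of the geometry. Going from B3LYP-D3(BJ)/def2-SVP to M06-2X/def2-TZVP//B3LYP-D3(BJ)/def2-SVP, in electronic energy in the gas phase, raises the barrier, counted from the separated molecules, by 11.2 kcal/mol.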